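Reading the groups off `[CH:3]#[N+:9][CH2-:8].O=C(C1CC1)[CH:1]=[CH2:6]>>O=C(C1CC1)[C@@H:1]1[CH:3]=[N:9][CH2:8][CH2:6]1`: C1 carries one hydrogen and a ketone carbonyl whose far side is a cyclopropyl ring, C6 beside it is a bare methylene end, C3 carries one hydrogen, and C8 carries two.

As drawn, from left to right, this step is a 1,3-dipolar cycloaddition of a nitrile ylide to an alkene.

Left side first, two molecules. The ylide is a chain of three heavy atoms with N9 in the middle: a triple bond joins C3 to N9, a single bond joins N9 to C8, N9 has a formal plus charge and C8 a formal minus charge. The alkene is a vinyl ketone, with its double bond C1-C6 attached to the carbonyl carbon through C1.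

Right side, one neutral molecule: a five-membered ring of C1, C3, N9, C8 and C6, with a single nitrogen in it. The new bonds are C3-C1 and C8-C6. No atom leaves and no pair of atoms comes apart. C1-C6 drops to a single bond, and C3 and N9 are now joined by a double bond, an imine inside the ring. C1 is a stereocentre in the product, drawn with one definite configuration, and its ring neighbours are C3 and C6. C8 and C6 are adjacent ring methylenes.

The geometries come from B3LYP-D3(BJ)/def2-SVP and stay the same at both levels; the energies are electronic, in the gas phase; each reaction energy is taken between the separate, relaxed molecules of the two sides.

The reaction energy of this step is -63.8 kcal/mol at B3LYP/def2-SVP, -69.7 kcal/mol at B3LYP-D3(BJ)/def2-SVP: a shift of -5.9 kcal/mol.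

For this class (262 counted steps), the median shift is -7.4 kcal/mol, with eight of ten between -9.0 kcal/mol and -6.1 kcal/mol; this step, one of those counted, lies over that span.

As to a further step of the class, the reaction energy at B3LYP-D3(BJ)/def2-SVP is estimated as the one at B3LYP/def2-SVP less 7.4 kcal/mol, give or take 1.6 kcal/mol (how far the span above reaches from its median); what the margin covers is the shift's spread among the counted steps, not the error of either level.

Worked on this step, -63.8 kcal/mol less 7.4 kcal/mol makes -71.2 kcal/mol; the calculation at B3LYP-D3(BJ)/def2-SVP has -69.7 kcal/mol; 1.5 kcal/mol apart, inside the margin; since the margin is the span's longer side, a step beyond the end nearer the median can still lie inside it.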